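`CC(=O)c1cccc[c:1]1-[c:2]1[n:7][o:6][c:5](=O)[o:4]1>>CC(=O)c1cccc[c:1]1[N:7]=[C:2]=[O:4].O=[C:5]=[O:6]`

`O=[c:5]1[o:6][n:7][c:2](-[c:1]2ccccc2Cc2ccccc2)[o:4]1>>O=[C:5]=[O:6].c1ccc(Cc2cccc[c:1]2[N:7]=[C:2]=[O:4])cc1`

The two reactions drawn here belong to one class: read from left to right, each is a loss of carbon dioxide from a dioxazolone to an isocyanate (the Lossen type).

The acetyl member and the benzyl member share one core: a five-membered dioxazolone ring attached through a carbon-carbon bond to a benzene ring. Within the dioxazolone, C2 bears the benzene ring at C1 and stands between N7 and O4; O6 links N7 to C5; and C5, which carries an exocyclic carbonyl oxygen, closes the ring through O4. The bond changes are the same in both reactions. One bond forms, C1-N7, which joins the nitrogen to the benzene ring. Three bonds break: C1-C2, N7-O6 and C5-O4. The dioxazolone is thereby taken apart into two fragments. In one, C2 remains bonded to N7 and O4, and C2-O4 rises to a double bond. In the other, O6-C5 rises to a double bond. The one group that is changed stands on the benzene ring, on the carbon next to C1: an acetyl group in the acetyl member, a benzyl group in the benzyl member. It sits next to a reacting atom, C1, and none of its own atoms belongs to a bond that forms or breaks. Each member gives carbon dioxide and an aryl isocyanate that still carries its group beside the nitrogen-bearing carbon.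

For either member a barrier is the height above the reactant at its lowest located minimum; no structure is optimised anew in the solvent model: the geometries are the gas-phase ones; gaps of 1.0 kcal/mol or less are left uncalled; the kind of energy and the level stay the same throughout: electronic energy, at B3LYP-D3(BJ)/def2-SVP. The barriers in the gas phase are 39.6 kcal/mol for the acetyl member and 38.3 kcal/mol for the benzyl member; the benzyl member's is the lower by 1.3 kcal/mol. In a conductor-like polarizable continuum model of toluene, the acetyl member has a barrier of 39.2 kcal/mol and the benzyl member one of 37.7 kcal/mol: the benzyl member has the lower one, by 1.5 kcal/mol. From the gas phase to the conductor-like model of toluene the acetyl member's barrier moves by -0.4 kcal/mol and the benzyl member's by -0.6 kcal/mol; the gap between the two, counted as the benzyl member's barrier less the acetyl member's, changes from -1.3 kcal/mol to -1.5 kcal/mol, by 0.2 kcal/mol. Over 269 counted pairs, made of 190 reactions of this class, the median size of a barrier's move is 0.4 kcal/mol, that of a gap's move 0.2 kcal/mol; 0.5 kcal/mol or less holds for eight of ten gaps; among the 63 pairs with a called gap in the gas phase the order is the same in the conductor-like model of toluene for 54, the other way round for none and too close to call for 9; this pair is among those counted. With a further pair of the class in view, the gap in the gas phase stands for the gap in the conductor-like model of toluene, give or take 0.5 kcal/mol in eight cases of ten; a single barrier is another matter: its median move, 0.4 kcal/mol, is at least twice the gap's, 0.2 kcal/mol; these numbers are on the change of medium alone, not on how true the continuum model is. The gap of this pair moves by 0.2 kcal/mol, which lies within the 0.5 kcal/mol of eight in ten; and the order stands: the lower barrier is the benzyl member's in the gas phase and in the conductor-like model of toluene.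

How often such an estimate holds was counted on some computed cases of the class; for further cases it may hold less often.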